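On the board we put `N[c:7]1[cH:5][c:10](O)[nH][c:4]1O>>N[C:7]1=[CH:5][C:10]2(O)N[C:4]12O` as the first reaction and `C(C[CH3:2])O[CH:9]=[O:8]>>C1C[CH2:2][C@H:9]([OH:8])O1` as the second reaction. Between the closing of a substituted five-membered nitrogen ring onto itself and the closing of a formate ester's propyl chain into a new ring, which barrier is the higher, in electronic energy and in free energy, and how far apart do the two stand?

We take the left side of the first reaction. It is a five-membered ring of four carbons and one nitrogen, and the nitrogen carries a hydrogen. Walking round from that nitrogen we meet C4 with a hydroxyl group, C7 with an amino group, C5 with a hydrogen, and C10 with another hydroxyl group, and C10 brings us back to the nitrogen. So the two hydroxyl-bearing carbons flank the ring nitrogen, and the amino group stands on the neighbour of one of them. On the right of the arrow the same atoms are all there, but the connections are new. One bond forms: C4-C10, across the old ring, between the two carbons that flank the nitrogen. Three bonds of the old ring then change order. C4-C7 drops to a single bond. C10-C5 drops to a single bond. C7-C5 rises to a double bond. What stands at the end is two rings sharing the new bond: a three-membered ring of C4, C10 and the nitrogen, and a four-membered ring of C4, C7, C5 and C10. The nitrogen keeps its hydrogen. C4 and C10 each end with four single bonds, one to oxygen, one to nitrogen and two to carbon. C7 and C5 hold the one double bond of the product, with the amino group on C7 and the hydrogen on C5. Nothing is cut in this drawing: one ring becomes two by a bond added, and every substituent stays on the carbon where it began.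

Now the left side of the second reaction. There is no ring here at all: we have an open chain, a formate ester with a propyl group on the ester oxygen. The propyl group holds two methylene carbons and one methyl carbon, C2, and C2 is the end of the chain. H2 is one of the three hydrogens on C2. On the other side of the ester oxygen stands C9, the formyl carbon, which carries a hydrogen and a double bond to O8. On the right of the arrow two bonds form and one breaks. C2-C9 forms, tying the end of the chain to the formyl carbon. O8-H2 forms and C2-H2 breaks, which takes H2 from carbon to oxygen. C9-O8 drops to a single bond. The reacting atoms make a ring of four atoms at the transition state: C2, H2, O8 and C9. Counting round the product, we pass the ester oxygen, the two methylene carbons, C2 and C9, which gives a five-membered ring of four carbons and one oxygen. C2 ends as a third methylene carbon. C9 ends with four different partners, its hydrogen, the hydroxyl oxygen O8, the ring oxygen and C2, and the drawing marks it as a stereocentre. The double bond of the formyl group is gone, and a hydroxyl group stands in its place.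

Side by side, the two drawings share some features and part on others. Each makes one carbon-carbon bond, and each ends with one ring more than it began with. Each product has a carbon that carries a hydroxyl group and is joined to a ring heteroatom. The product of the first reaction still has a carbon-carbon double bond, and the product of the second has no multiple bond at all. The first holds two nitrogens and two oxygens, the second two oxygens and no nitrogen. The first reaction starts from a closed ring and ends with a three-membered and a four-membered ring; the second starts from a chain and ends with a five-membered ring. Read across the two drawings, in the second reaction a hydrogen is among the atoms whose bonds form or break, in the first reaction none is; both start from one molecule and end as one; the two are paired because their electronic barriers lie within 5.0 kcal/mol, their heavy atoms within three, they share no molecule and are not of one class.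

Both drawings end on a fresh carbon-carbon bond, and from here the calculation takes over. Each barrier is counted from the minimum at the reactant end of the path; all stand at ωB97M-V/def2-TZVP on geometries from B3LYP-D3(BJ)/def2-SVP in the gas phase. Zero-point and thermal terms come from a frequency calculation at B3LYP-D3(BJ)/def2-SVP, at 298.15 K. For the first reaction, in kcal/mol: 82.5 in electronic energy, 80.3 with zero-point energy, 79.7 as an enthalpy, 81.0 as a free energy (harmonic, 1 atm), 81.0 as a free energy (low modes after Grimme, 1 M). The second reaction's barrier in kcal/mol: electronic energy 86.8; with zero-point energy 83.0; enthalpy 82.3; free energy (harmonic, 1 atm) 84.3; free energy (low modes after Grimme, 1 M) 83.9.

On each drawing one structure stands left of the arrow and one right of it. A move of the standard state from 1 atm to 1 M changes neither free-energy barrier: one species goes in and one saddle point comes out in each reaction. What is left of the last step once the standard state is set aside, about +0.1 in the first reaction and about -0.3 kcal/mol in the second, is the low modes' treatment after Grimme.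

The second reaction's barrier is the higher in both: by 4.3 kcal/mol in electronic energy and by 2.9 kcal/mol in free energy (low modes after Grimme, 1 M), a gap narrower by 1.4 kcal/mol. Zero-point energy changes the first reaction's barrier less the second's by +1.6, the step to enthalpy by +0.1, the step to free energy by -0.7 and the last step by +0.4 kcal/mol: +1.4 kcal/mol in all, from -4.3 kcal/mol in electronic energy to -2.9 kcal/mol in free energy (low modes after Grimme, 1 M); a plus raises the first reaction's barrier against the second's. Of the four steps zero-point energy moves the gap most; that step leads in 74 of every 100 pairs of this kind (a hydrogen at the changing bonds in one reaction alone; both from one molecule to one) drawn as this one is, computed alike, in which one step leads at all; zero-point energy and the step to free energy pull against each other. Zero-point energy shifts the second reaction's barrier by -3.8 and the first reaction's by -2.2 kcal/mol; 1.6 kcal/mol lies between the two steps, and the lower one is the second reaction's.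

In the second reaction C2-H2 breaks at the methyl end of the propyl chain, two carbons along from the carbon that carries the ester oxygen. Above 2,500 cm-1 the first reaction has six modes in the reactant and six at the saddle point, the second eight and seven; in both the first count equals the number of bonds to hydrogen atoms; in the second reaction one bond to hydrogen breaks, C2-H2, and one such mode is missing at the saddle point; in the first reaction none breaks and none is missing. Setting the stretches of the bonds to hydrogen in our two drawings beside everything else, the modes above 2,500 cm-1 move the first reaction's barrier by -0.8 and the second's by -4.3 kcal/mol: the second reaction's part is the lower by 3.5 kcal/mol; all other modes together move the first's by -1.4 and the second's by +0.5 kcal/mol. For our own pair, where H2 goes from C2 to O8 in the second reaction, as in 79 of 100 pairs of this kind, the reaction with a hydrogen among the atoms whose bonds form or break has the lower zero-point step; this share is counted over all pairs of the kind, and asks only which zero-point step is the lower. The modes above 2,500 cm-1 are the stretches of the bonds to hydrogen; in the second reaction the hydrogen whose bond breaks has no such stretch at the saddle point, and that stretch's zero-point energy comes off the barrier; the modes above 2,500 cm-1 put 3.5 kcal/mol between the two zero-point steps, and all other modes together take back 1.9 kcal/mol of it.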